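Start with the bonds that form and break in this step: `[CoH:3]<-1(<-[C-]#[O+])(<-[CH:4]([C@H](CC(=O)c2ccc(OC)cc2)c2ccc(OC)cc2)=[CH2:6]1)(<-[C-:1]#[O+])<-[P:5](C)(C)C>>[Co:3](<-[C-:1]#[O+])([C@@H:4]([C@H](CC(c1ccc(OC)cc1)=O)c1ccc(cc1)OC)[CH3:6])(<-[P:5](C)(C)C)<-[C-]#[O+]`. C6-H3 forms, and Co3-H3 and Co3-C6 pass into an agostic contact. What happens here is a hydride shift from cobalt to the end carbon of a bound alkene. Arrows in the drawing mark ligand atoms that lend electrons to the metal, and arrows from neighbouring carbons stand together for one side-on hold. What sits on the metal? At the start Co3 carries trimethylphosphine and two carbon monoxide ligands. The same cobalt also holds H3 and the alkene through C4 and C6, and C4 carries a chain with a methoxyphenyl group and a ketone arm. This is one step of the cycle, from a complex taken as formed. The complex was taken as a singlet throughout. Both energies and geometries rest on a neural network potential named OrbMol v2; OrbMol v2 aims to copy ωB97M-V/def2-TZVPD; a small network trained at this level on similar steps corrected both geometries and energies. One arrangement of the ligands was computed.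

The forecaster had the drawing, the kind of step, the method and a note on the starting form, and no number. The forecaster read the start as a filled-shell cobalt hydride whose alkene rested in the equatorial plane beside the carbonyls, a stable orientation that left C6 poorly placed to receive H3. In that view, most of the barrier came from reorganisation: the alkene had to swing round and give up some of the electron density it took back from the metal, while H3 bent off its axis, and bond breaking added less. The phosphine, the forecaster reasoned, enriched the metal, which tightened the hold on the alkene a little but loosened the hydride opposite it. Hydrogen reaching the end carbon left C4 on cobalt as a secondary alkyl with a branched chain, and crowding near the phosphine and carbonyls was judged to push the barrier somewhat above that of a simple alkene. The forecaster pictured the product as an unsaturated alkyl in which the new carbon-hydrogen bond and the cobalt-carbon bond largely repaid the lost alkene hold, with a weak agostic contact recovering a little more, leaving the step mildly uphill. At the transition state, H3 was expected to bridge early, with the cobalt-hydrogen bond only a little stretched and C6-H3 still long.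

Now for the calculation. How tall is the barrier? Barriers count from the starting minimum, in gas-phase electronic energy. The step opens with a climb of 8.6 kcal/mol to the saddle point. The path was traced from one starting conformer. The guess of 13.0 kcal/mol for the barrier turned out 4.4 kcal/mol too high. What about the end of the step? The second minimum sits 6.5 kcal/mol above the first, and the forecast of 4.0 kcal/mol for the end minus the start ended up 2.5 kcal/mol too low. You also meet an activation barrier of 2.1 kcal/mol for the way back. One barrier of the step, forward or back, is near the method's error. Zero-point energy is left out of the electronic energies, while a hydrogen moves in this step.

Where does the path begin? At the start P5 stands opposite H3 on Co3. At the start the alkene lies across the line from Co3 to H3, so its turn is part of the climb. What happens to the bonds along the way? At the transition state C6-H3 is 1.61 Å, after the step 1.22 Å, and on C6-H3 at the saddle point the forecaster gave 1.70 Å, which is 0.09 Å too long. Co3-H3 stands at 1.49 Å at the saddle, against 1.46 Å before the step and 1.63 Å after the step, and for Co3-H3 at the saddle point the forecast stood at 1.51 Å, 0.02 Å too long. At the transition state Co3-C6 is 2.11 Å; it is 2.06 Å before the step and 2.13 Å after the step. Before the step C4-C6 is 1.40 Å, at the saddle point 1.40 Å, after the step 1.47 Å. Co3-C4 is 2.09 Å in the transition structure and 1.98 Å after the step. Co3-P5 runs from 2.22 Å through 2.18 Å in the transition structure to 2.14 Å. At the transition state Co3-C1 measures 1.78 Å; it is 1.76 Å before the step and 1.81 Å after the step. The angle Co3-H3-C6 measures 86° at the transition state. And where does H3 finish? At the end H3 and C6 are held by Co3 in an agostic contact, which the drawing omits. The drawing fixed which carbon ends on cobalt, and the calculation did not choose it.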